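Question: how does `[CH:4]#[C:5][C@H:8]([O:2][CH:1]=[CH2:3])C(C)=O` rearrange to `CC(=O)C=C=CCC=O`, where on the path does the transition state lie, and how high is the barrier?

Start with the groups as drawn. C8 is a carbon with four different neighbours: a hydrogen, an acetyl group, the alkyne carbon C5 and the ether oxygen O2. C5 is triply bonded to C4, which carries only a hydrogen. On the other side of O2 sits a vinyl group, with C1 bonded to the oxygen and C3 as its methylene end. The labelled reaction is `CC(=O)[C@H:8]([C:5]#[CH:4])[O:2][CH:1]=[CH2:3]>>CC(=O)[CH:8]=[C:5]=[CH:4][CH2:3][CH:1]=[O:2]`. One bond, C3-C4, forms, and one bond, O2-C8, breaks. In the drawn structures C1-O2 rises to a double bond and becomes the carbonyl of an aldehyde. C8-C5 rises to a double bond as well. C3-C1 drops to a single bond. The triple bond between C5 and C4 becomes the second double bond of the allene. The reacting atoms form a ring of six atoms at the transition state, with the acetyl carbonyl turned s-cis to the forming C8-C5 double bond.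

What would one expect from the structures alone? The forecaster reasoned that both bond events pass through a single cyclic transition state, so that the path should run in one stage with no intermediate. The forecaster thought that the s-cis arrangement should cost energy through eclipsing and through poorer overlap of the termini. It reasoned that the acetyl group on C8 would disfavour cleavage of the ether bond somewhat, and that conjugation of the growing allene with the ketone would compensate further along. The forecaster concluded that the barrier should exceed that of an unsubstituted shift of this kind. On timing, the forecaster argued that the oxygen would develop carbonyl character as the ether bond stretches, and that the linear C4 would have to bend to accept C3, so that O2-C8 should change before C3-C4. The forecaster pictured a transition state midway between the two ends and guessed it to be central.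

Now the conventions: the level is B3LYP-D3(BJ)/def2-SVP in the gas phase and the energies are given in electronic energy, unless something else is named; a barrier is counted from the minimum at the reactant end of the path. For the bonds, by bond order is meant the Wiberg bond order in the IAO basis, by charge the IAO charge.

Follow the path from the reactant end and look at the two bonds of the six-atom ring at the top of the profile: 39% into the stretch of the path in which the bonds change, the electronic energy at B3LYP-D3(BJ)/def2-SVP in the gas phase stands at 23.6 kcal/mol above the minimum at the reactant end of the path; C3-C4 is 2.40 Å long (bond order 0.24), O2-C8 is 1.86 Å long (0.47). The height of this step comes out as a 23.6 kcal/mol barrier in electronic energy above the minimum at the reactant end of the path at B3LYP-D3(BJ)/def2-SVP in the gas phase. A single-point energy on the same geometry yields a 29.6 kcal/mol barrier in electronic energy above the minimum at the reactant end of the path at ωB97M-V/def2-TZVP//B3LYP-D3(BJ)/def2-SVP in the gas phase. On the height, the blind forecast of 32.0 kcal/mol for the barrier in electronic energy above the minimum at the reactant end of the path at B3LYP-D3(BJ)/def2-SVP in the gas phase lies 8.4 kcal/mol over the calculated value. Concerning the place of the saddle point, the blind forecast that the transition state would be central does not hold: judged by how far the bond changes have come, the transition state is early.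

Next, look at the same two bonds near the product end, where the aldehyde and the allene are taking their drawn form: 96% into the stretch of the path in which the bonds change, the electronic energy at B3LYP-D3(BJ)/def2-SVP in the gas phase stands at 12.6 kcal/mol below the minimum at the reactant end of the path; C3-C4 is 1.62 Å long (bond order 0.91), O2-C8 is 2.37 Å long (0.04).

The blind forecast that the path would run in one stage holds: the path runs in one stage. As to the sequence of the two bonds, the forecast that O2-C8 would change before C3-C4 along the path has the numbers leaning in its favour: they put O2-C8 ahead, though not by enough on every measure for a firm call.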